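`[CH2:9]=[N+:1]=[N-:8].CO/[CH:2]=[CH:4]/[N+](=O)[O-]>>CO[C@@H:2]1[N:8]=[N:1][CH2:9][C@H:4]1[N+](=O)[O-]`

`[CH2:9]=[N+:1]=[N-:8].CC/[CH:2]=[CH:4]/[N+](=O)[O-]>>CC[C@H:2]1[N:8]=[N:1][CH2:9][C@@H:4]1[N+](=O)[O-]`

The two reactions shown share their class: either one, taken from left to right as drawn, is a 1,3-dipolar cycloaddition of a diazo compound to an alkene.

The single change between the two structures is the group on C2: the methoxy member carries a methoxy group there, joined through its oxygen, and the ethyl member carries an ethyl group, joined through its methylene carbon. On the left-hand side of each reaction stand two separate molecules: diazomethane, with C9 bonded to N1 and N1 bonded to N8, and a nitroalkene whose double bond joins C2 to C4, with the nitro group on C4. The right-hand side of each reaction is one molecule, a five-membered ring of C2, N8, N1, C9 and C4, and the nitro group stands on C4 of that ring. Two bonds form in both reactions: C9-C4 and N8-C2. C9-N1 and C4-C2, double bonds on the left-hand side, are single bonds on the right-hand side. The formal charges on N1 and N8 are gone from the right-hand side. The changed group stands directly on an atom whose bonds change, on both sides of each reaction: on the left-hand side C2 is an alkene carbon, and on the right-hand side C2 is the ring carbon between N8 and C4.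

At neither level is a structure relaxed again: reactants and products stand as optimised at B3LYP-D3(BJ)/def2-SVP; lower means further towards the negative; at 1.0 kcal/mol or less apart, two reaction energies are too close to call; what is compared throughout is the electronic reaction energy in the gas phase; one definition serves both members: right-hand side less left-hand side, taken between the separate, relaxed molecules of the two sides.

Taken at M06-2X/def2-TZVP, the reaction energy is -31.0 kcal/mol in the methoxy member's case and -35.6 kcal/mol in the ethyl member's: a difference of 4.6 kcal/mol, and the ethyl member lies lower.

At ωB97M-V/def2-TZVP the methoxy member shows a reaction energy of -35.1 kcal/mol, the ethyl member one of -39.3 kcal/mol: the ethyl member is lower in reaction energy by 4.2 kcal/mol.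

The ethyl member's reaction energy less the methoxy member's equals the energy of an exchange on paper, in which the ethyl member's reaction runs forwards and the methoxy member's backwards.

The step from M06-2X/def2-TZVP to ωB97M-V/def2-TZVP changes the reaction energy of the methoxy member by -4.1 kcal/mol and that of the ethyl member by -3.7 kcal/mol; with its sign, the difference is -4.6 kcal/mol before and -4.2 kcal/mol after the change, 0.4 kcal/mol apart.

From 154 reactions of this class 134 pairs were formed and counted: by size, reaction energies shift by 3.7 kcal/mol in the median and differences change by 0.2 kcal/mol; eight in ten differences change by no more than 0.4 kcal/mol; a lower member is named at M06-2X/def2-TZVP in 87 pairs; at ωB97M-V/def2-TZVP that member stays lower in 82, gives way in none, and the call is too close in 5; this pair is one of the pairs counted for the class.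

On a further pair from this class, take the difference at ωB97M-V/def2-TZVP to be its value at M06-2X/def2-TZVP: within 0.4 kcal/mol of that value eight times out of ten; the ranking is kept in 82 of 87 ranked pairs; a difference changes by 0.2 kcal/mol in the median, a reaction energy on its own shifts by 3.7 kcal/mol: at least twice as much; the 0.4 kcal/mol reflects how the differences scatter, not how accurate either level is.

This pair: a change of 0.4 kcal/mol in the difference, within the 0.4 kcal/mol that covers eight pairs in ten; at M06-2X/def2-TZVP as at ωB97M-V/def2-TZVP, the lower reaction energy belongs to the ethyl member.

How often such an estimate holds was counted on some computed cases of the class; for further cases it may hold less often.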